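Which bonds have to be made and broken between the labelled atoms of `COC(=O)C[S:9][O:5][CH2:2][C:3]#[C:6]C(F)(F)F>>COC(=O)C[S@@:9](=[O:5])[C:6](C(F)(F)F)=[C:3]=[CH2:2]`? As drawn, from left to right, this step is a [2,3]-sigmatropic rearrangement of a propargylic sulfenate to an allenyl sulfoxide.

What does the reactant hold at its reacting atoms? It is an open chain. S9 has two neighbours: O5 and the methylene carbon of an arm that ends in a methyl ester group. O5 is bonded to C2, a methylene carbon, and C2 is bonded to C3. C3 and C6 are the two carbons of the triple bond, and C6 bears a trifluoromethyl group.

Which bonds change? C6-S9 is the one new bond: it joins sulfur to the alkyne carbon that bears the trifluoromethyl group. C2-O5 is the one bond that breaks, and O5 remains on sulfur. Three other bonds change their order. C3-C2 rises to a double bond, O5-S9 rises to a double bond, and C6-C3 drops from a triple to a double bond.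

Which atoms take part at the saddle point? S9, O5, C2, C3 and C6 are the reacting atoms, and there they form a ring of five atoms.

What is new in the product? Its three carbons C6, C3 and C2 now form an allene, with a methylene end at C2. C6 bears S9 and the trifluoromethyl group. S9 bears O5, C6 and the ester arm, and it is drawn as a stereocentre with one defined configuration.

Electronic energies in the gas phase, barriers from the reactant at its lowest located minimum; both levels on geometries from B3LYP-D3(BJ)/def2-SVP. Between M06-2X/def2-TZVP and ωB97M-V/def2-TZVP this step's barrier moves by -2.5 kcal/mol: from 17.9 kcal/mol to 15.4 kcal/mol. Among the 65 steps of its class computed alike the median move is -1.8 kcal/mol; between -2.5 kcal/mol and -1.5 kcal/mol lie eight of ten: this step lies at the lower edge of that span. For a next step of this class computed alike: add the class's median to the barrier at M06-2X/def2-TZVP and allow for 0.7 kcal/mol: in eight of ten or more of these steps the sum lay that near the barrier at ωB97M-V/def2-TZVP. For this step the sum is 16.1 kcal/mol and the barrier at ωB97M-V/def2-TZVP 15.4 kcal/mol: 0.7 kcal/mol apart, within the allowance; with nothing added the two barriers lie 2.5 kcal/mol apart; this step is itself among the 65 steps counted.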